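I start from the drawing. `O=C(c1ccc[n:2][c:7]1[N:1]=[N+:4]=[N-:6])C(F)(F)F>>O=C(c1ccc[n:2]2[n:6][n:4][n:1][c:7]12)C(F)(F)F`. The six-membered ring holds one nitrogen, N2. C7 stands next to N2 and carries the azide chain, N1, N4 and N6. N4 bears the plus charge and N6 the minus charge. The ring carbon on the other side of C7 carries the trifluoroacetyl group. That group is the only substituent on the ring. As drawn, from left to right, this step is an azide-tetrazole ring closure. What has to form? The new bond is N2-N6. No bond breaks as drawn. The product carries a new five-membered ring, fused to the old one.

Now the forecast from the structures. The forecaster reasoned that the lone pair on N2 would attack N6 as the azide chain bent. It reasoned that the rigid scaffold would hold those two atoms close. The forecaster thought the trifluoroacetyl group would draw electron density out of the ring. That should make N2 a poorer nucleophile and push the barrier up against the same ring without the group. The forecaster expected the reactive conformer to be the low one. The forming bond should still be long at the transition state, with the azide partly bent.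

I go to the saddle point. The optimised structure has N2-N6 at 1.98 Å at the transition state, and the closed ring has N2-N6 at 1.35 Å at the product end of the path. The blind forecast of 2.05 Å for N2-N6 at the transition state was 0.07 Å too long, which counts as a hit.

Next I turn to the bonds themselves. Bond orders are Wiberg bond orders in the IAO basis and charges are IAO charges, at B3LYP-D3(BJ)/def2-SVP. I read N2-N6 with a bond order of 0.44 at the transition state, beside C7-N1 with a bond order of 1.21 and N4-N6 with a bond order of 2.12. N2-N6 has made 36% of its change in bond order. This is an early transition state. Along the path the bonds change in one stage.

How high is the climb? I fix the convention first. Barriers are counted from the reactant at its lowest located minimum; unless something else is named they are given in enthalpy, in the gas phase, at ωB97M-V/def2-TZVP//B3LYP-D3(BJ)/def2-SVP. Here the calculation gives a barrier in enthalpy above the reactant at its lowest located minimum at ωB97M-V/def2-TZVP//B3LYP-D3(BJ)/def2-SVP in the gas phase that comes to 19.3 kcal/mol. The blind forecast of 24.0 kcal/mol for the barrier in enthalpy above the reactant at its lowest located minimum at ωB97M-V/def2-TZVP//B3LYP-D3(BJ)/def2-SVP in the gas phase was 4.7 kcal/mol too high.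

Where does the step end? I land on a reaction energy in enthalpy between the separate, relaxed molecules of the two sides at ωB97M-V/def2-TZVP//B3LYP-D3(BJ)/def2-SVP in the gas phase that comes to -3.4 kcal/mol.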